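Notes to self on the ring closure between `[CH:9]#[N+:4][CH2-:5]` and `COC(=O)C1=CC(=O)[CH:6]=[CH:8]C1=O`.

Bonds to make: C9-C6 forms and C5-C8 forms. Nothing is broken outright. The whole reaction with labels is `[CH:9]#[N+:4][CH2-:5].COC(=O)C1=CC(=O)[CH:6]=[CH:8]C1=O>>COC(=O)C1=CC(=O)[C@@H:6]2[CH:9]=[N:4][CH2:5][C@@H:8]2C1=O`. In the small partner, N4 carries the formal positive charge and sits between C9 and C5; C5 is the methylene end with the formal negative charge. In the ring partner, C6 and C8 are the two carbons of the ring double bond that carries only hydrogens; the other ring double bond holds the methyl ester group and takes no part. Each of C6 and C8 has a ketone carbon as its ring neighbour. C6-C8 drops to a single bond as drawn in the product `COC(=O)C1=CC(=O)[C@@H:6]2[CH:9]=[N:4][CH2:5][C@@H:8]2C1=O`. The new ring runs C6, C9, N4, C5, C8, so it has five members, and it shares an edge with the six-membered ring that was already there. In the product the charges are gone and N4 keeps a double bond to C9.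

Questions to carry along the path. How high is the barrier? Where in the course of the bond changes does the transition state lie? Where do the two carbon-carbon contacts stand near the reactant end, and where do they stand on the product side? Does the path run in one stage or does it pause somewhere?

Conventions, so I do not trip over them when I reread this: bond orders are Wiberg bond orders in the IAO basis, and energies are given in electronic energy at B3LYP-D3(BJ)/def2-SVP in the gas phase, unless something else is named, and a barrier is counted from the complex of the two partners.

Start at the reactant end and look at the two contacts between the partners, from C9 across to C6 and from C5 across to C8. The computed path says that at 3% of the stretch of the path in which the bonds change the electronic energy at B3LYP-D3(BJ)/def2-SVP in the gas phase is 1.5 kcal/mol above the complex of the two partners, with C9-C6 at 2.71 Å (bond order 0.08), C5-C8 at 2.87 Å (0.06).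

Next thing to look for is the top of the profile and its place in the course of the bond changes. Here the transition state lies at 32% of the stretch of the path in which the bonds change, and judged by how far the bond changes have come, the transition state is early. The optimised saddle point corresponds to a barrier of 3.6 kcal/mol in electronic energy above the complex of the two partners at B3LYP-D3(BJ)/def2-SVP in the gas phase. A single-point check on the same geometry yields a barrier of 3.6 kcal/mol in electronic energy above the complex of the two partners at ωB97M-V/def2-TZVP//B3LYP-D3(BJ)/def2-SVP in the gas phase.

For each new bond I also want the midpoint of its change. In the calculation C9-C6 is half changed at 51% of the stretch of the path in which the bonds change, and C5-C8 is half changed at 58% of that stretch.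

As for a pause on the way, the path has a single stage.

Last stop, on the product side of the top: look again at the same two lengths and their bond orders, and at the energy relative to the starting complex. There, at 74% of the stretch of the path in which the bonds change the electronic energy at B3LYP-D3(BJ)/def2-SVP in the gas phase is 20.9 kcal/mol below the complex of the two partners, with C9-C6 at 1.77 Å (bond order 0.80), C5-C8 at 2.10 Å (0.65).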